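In `COC(OC)[C:5]#[N+:9][S-:8].C[C:6]#[C:3]C(F)(F)F>>COC(OC)[c:5]1[n:9][s:8][c:6](C)[c:3]1C(F)(F)F`, the left-hand reactant has a carbon with two methoxy groups standing on C5. C5 is triple-bonded to N9, which bears the formal positive charge, and N9 is joined to S8, which bears the formal negative charge. In the alkyne, a methyl group stands on C6 and a trifluoromethyl group on C3. As drawn, from left to right, this step is a 1,3-dipolar cycloaddition of a nitrile sulfide to an alkyne. The product holds a five-membered ring of C5, N9, S8, C6 and C3. Two bonds form, C5-C3 and S8-C6, which joins the carbon with the trifluoromethyl group to C5 and the carbon with the methyl group to S8.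

How high is the barrier to this step, and how far does its number differ from one level to another? What does each level give for the reaction energy? The saddle point and the minima on both sides were optimised at B3LYP-D3(BJ)/def2-SVP, and every other level here is a single point on those geometries. For the energies, barriers are counted from the separated molecules; unless something else is named they are given in electronic energy, in the gas phase, at B3LYP-D3(BJ)/def2-SVP. In the calculation, the geometry's own level gives a barrier in electronic energy above the separated molecules at B3LYP-D3(BJ)/def2-SVP in the gas phase that comes to 2.3 kcal/mol. A first single point yields a barrier in electronic energy above the separated molecules at M06-2X/6-311+G(d,p)//B3LYP-D3(BJ)/def2-SVP in the gas phase that comes to 7.4 kcal/mol. The second brings a barrier in electronic energy above the separated molecules at M06-2X/def2-TZVP//B3LYP-D3(BJ)/def2-SVP in the gas phase that comes to 9.4 kcal/mol. The third comes out with a barrier in electronic energy above the separated molecules at ωB97X-D/6-311+G(d,p)//B3LYP-D3(BJ)/def2-SVP in the gas phase that comes to 9.3 kcal/mol. The fourth shows a barrier in electronic energy above the separated molecules at ωB97X-D/def2-TZVP//B3LYP-D3(BJ)/def2-SVP in the gas phase that comes to 10.9 kcal/mol.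

Now the whole step, from the two reactants on the left to the ring on the right. The geometry's own level gives a -85.6 kcal/mol reaction energy in electronic energy between the separate, relaxed molecules of the two sides at B3LYP-D3(BJ)/def2-SVP in the gas phase. The first two single points give a -85.3 kcal/mol reaction energy in electronic energy between the separate, relaxed molecules of the two sides at M06-2X/6-311+G(d,p)//B3LYP-D3(BJ)/def2-SVP in the gas phase and a -84.8 kcal/mol reaction energy in electronic energy between the separate, relaxed molecules of the two sides at M06-2X/def2-TZVP//B3LYP-D3(BJ)/def2-SVP in the gas phase. The remaining two give a -86.3 kcal/mol reaction energy in electronic energy between the separate, relaxed molecules of the two sides at ωB97X-D/6-311+G(d,p)//B3LYP-D3(BJ)/def2-SVP in the gas phase and a -87.0 kcal/mol reaction energy in electronic energy between the separate, relaxed molecules of the two sides at ωB97X-D/def2-TZVP//B3LYP-D3(BJ)/def2-SVP in the gas phase.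

How far does each single point stand from the geometry's own level for the barrier? Taking the levels in the same order as before, set against B3LYP-D3(BJ)/def2-SVP, M06-2X/6-311+G(d,p)//B3LYP-D3(BJ)/def2-SVP raises the barrier, counted from the separated molecules, by 5.1 kcal/mol, both in electronic energy in the gas phase. Next in the series, set against B3LYP-D3(BJ)/def2-SVP, M06-2X/def2-TZVP//B3LYP-D3(BJ)/def2-SVP raises the barrier, counted from the separated molecules, by 7.1 kcal/mol, both in electronic energy in the gas phase. For the third single point, set against B3LYP-D3(BJ)/def2-SVP, ωB97X-D/6-311+G(d,p)//B3LYP-D3(BJ)/def2-SVP raises the barrier, counted from the separated molecules, by 7.0 kcal/mol, both in electronic energy in the gas phase. For the fourth, set against B3LYP-D3(BJ)/def2-SVP, ωB97X-D/def2-TZVP//B3LYP-D3(BJ)/def2-SVP raises the barrier, counted from the separated molecules, by 8.6 kcal/mol, both in electronic energy in the gas phase.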